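How close can somebody come to the calculation on this step, with the structures alone to go on: `Brc1ccc([C:4]#[N+:5][S-:1])cc1.C[C:7]#[C:8]Br>>C[c:7]1[s:1][n:5][c:4](-c2ccc(Br)cc2)[c:8]1Br`?

Let us take it slowly, and start with what the forecaster could see. It had the structures, the bonds that change, the level, the medium and the question asked. It had no number from the calculation, neither an energy nor a length. So everything it said had to come from the drawing, and that is where we begin too.

As drawn, from left to right, this step is a 1,3-dipolar cycloaddition of a nitrile sulfide to an alkyne. Partner A is `[S-:1][N+:5]#[C:4]c1ccc(Br)cc1`, which bears S1, C4 and N5, and partner B is `C[C:7]#[C:8]Br`, which bears C7 and C8. Two bonds form in this step, C4-C8 and S1-C7. S1 and C4 are the two ends of partner A, and C7 and C8 are the two carbons of the triple bond in partner B. C8 carries the bromine atom, C7 the methyl group and C4 the bromophenyl ring. The product is drawn with a five-membered ring.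

Now follow the forecaster's reasoning. The forecaster reasoned that forming the new ring would release a great deal of energy. It reasoned that this strong drive would push the transition state toward the reactant side. It expected an early transition state, with both new bonds still long. The forecaster judged that bonds from sulfur to carbon would be intrinsically long, so S1-C7 should sit at a greater distance than C4-C8 at the saddle point. For the height of the climb, it thought that the bromophenyl group on C4 would stabilise the dipole and raise the barrier, and that nitrile sulfides should still react readily with alkynes. It guessed a figure for the barrier above the encounter complex and a distance for each forming bond.

With that reasoning laid out, let us turn to the saddle point itself, and take the geometry before any energy. The calculation locates it with a single imaginary frequency of 361i cm-1. Along the path the bonds change in one stage.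

Start with the contact between the two carbons. The optimised structure has a C4-C8 distance of 2.38 Å at the transition state. The forecast of 2.25 Å for C4-C8 is 0.13 Å shorter than the calculated value and counts as a hit. On the sulfur side there is an S1-C7 distance of 2.72 Å: the forecast of 2.60 Å for S1-C7 is 0.12 Å shorter than the calculated value and counts as a hit. For scale, the finished ring has a C4-C8 distance of 1.44 Å at the product end of the path and an S1-C7 distance of 1.73 Å.

Geometry done, we can ask about energy. What follows is electronic energy at ωB97M-V/def2-TZVP on geometries from B3LYP-D3(BJ)/def2-SVP in the gas phase wherever nothing else is named, with each barrier counted from the complex of the two partners. The whole step is worth a reaction energy of -83.2 kcal/mol in electronic energy between the minima at the two ends of the path at ωB97M-V/def2-TZVP//B3LYP-D3(BJ)/def2-SVP in the gas phase. Now the height of the saddle point, one method after another. Keeping the structures of the saddle point and of the minima on both sides as B3LYP-D3(BJ)/def2-SVP gave them, the barrier in electronic energy above the complex of the two partners in the gas phase is 17.2 kcal/mol at B3LYP-D3(BJ)/def2-SVP, 16.7 kcal/mol at PBE0-D3(BJ)/def2-SVP, 20.7 kcal/mol at ωB97X-D/def2-SVP, 21.6 kcal/mol at ωB97X-D/def2-TZVP and 19.0 kcal/mol at ωB97M-V/def2-TZVP. The blind forecast of 16.0 kcal/mol for the barrier in electronic energy above the complex of the two partners at ωB97M-V/def2-TZVP//B3LYP-D3(BJ)/def2-SVP in the gas phase lies 3.0 kcal/mol under the calculated value.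

What does each partner pay to reach that shape? Bending both of them costs energy, and the electronic distortion energy of partner A at B3LYP-D3(BJ)/def2-SVP in the gas phase, 12.0 kcal/mol, and that of partner B, 13.0 kcal/mol, are about the same. Set against that cost stands an electronic interaction energy of -16.0 kcal/mol between the two distorted partners at the transition state at B3LYP-D3(BJ)/def2-SVP in the gas phase.

One last question remains, and it concerns how far the bonds have come. First we need to fix our terms. The charges are IAO charges and the bond orders are of Wiberg's kind, in the IAO basis, at B3LYP-D3(BJ)/def2-SVP. Charge passes between the partners on the way up: partner A has given up 0.08 e of charge at the transition state, and partner B has taken up 0.08 e of charge at the transition state. On the sulfur atom, the charge goes from -0.10 e on S1 at the reactant end of the path to 0.03 e on S1 at the transition state.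

Now look at the bonds of the saddle point. The two forming ones show C4-C8 with a bond order of 0.20 and S1-C7 with a bond order of 0.22. The bonds already present in the partners show C4-N5 with a bond order of 2.19 and C8-C7 with a bond order of 2.53. The imaginary mode divides the motion unevenly: C4-C8 makes up 78% of the stretching of the two forming bonds in the imaginary mode, and S1-C7 makes up 22% of the stretching of the two forming bonds in the imaginary mode. The bond orders tell their own story: S1-C7 and C4-C8 are about equally far along at the transition state. C4-C8 stands at 17% of its change in bond order at the transition state, and S1-C7 stands at 19% of its change in bond order. The two forming bonds have made 18% of their change in bond order on average. The blind forecast that the transition state would be early holds: this is an early transition state.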